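A: How high is the barrier when one aromatic ring in these molecules turns past the other?

B: Let us settle where the numbers come from, then go to the structures. OrbMol v2 (a neural network potential) provided geometries and energies. Here are the drawings: `[CH3:1][c:4]1[n:8](-[c:3]2[c:5]([CH3:6])ccc[cH:7]2)[n:9]c(c1)C(Nc1ccc2c(n1)cccc2)=O`, compound P, and `S(c1[n:12]([c:18](-[c:15]2[n:11](cc[cH:13]2)[CH3:16])[n:10]n1)[CH3:14])CCCN1CCc2cc(-c3ncc(o3)C)ccc2CC1`, compound Q.

A: What motion do they share?

B: Each shows the passage of two joined aromatic rings through a common plane.

A: What is alike at the moving part, and what differs there?

B: Both axes leave an azole ring, a pyrazole in compound P and a triazole in compound Q. The partners differ. In compound P, N8 of the pyrazole is bonded to C3 of a benzene ring, which makes the axis a bond from nitrogen to carbon. In compound Q, C18 of the triazole is bonded to C15 of a pyrrole, which makes the axis a bond from carbon to carbon.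

A: Take compound P. Which atoms flank its axis?

B: C4 and N9 belong to the pyrazole, and C5 and C7 belong to the benzene ring. Of the four atoms beside the axis of compound P, C4 bears a methyl group, N9 is bare, C5 bears a methyl group and C7 bears a hydrogen. Going through the plane brings C4 of compound P past C7 and N9 past C5.

A: How far must the rings turn?

B: At the transition state the twist about N8-C3 of compound P comes to 0°; it is about 70° in the form it leaves and about 70° in the form it reaches. The torsion angle C4-N8-C3-C5 of compound P measures 180° at the transition state.

A: Which contacts appear on the way through?

B: Where C4 of compound P passes C7, H1···H7 closes to 2.02 Å at the transition state. Where N9 of compound P passes C5, N9···H6 closes to 2.50 Å at the saddle point.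

A: What does the axis itself do?

B: At the transition state N8-C3 of compound P comes to 1.44 Å; it is 1.43 Å in the form it leaves and 1.43 Å in the form it reaches. At the saddle point the angle N9-N8-C3 of compound P comes to 118°; it is 120° in the form it leaves and 120° in the form it reaches.

A: And the energy?

B: Values are gas-phase electronic energy, counted from the first minimum. The passage through the plane meets a 9.0 kcal/mol barrier for compound P. Each barrier comes from one starting conformer only. The end minus the start of compound P comes to 0.0 kcal/mol, and the two count as level.

A: Now compound Q. Which atoms flank its axis?

B: N10 and N12 sit in the triazole, while N11 and C13 sit in the pyrrole. Of the four atoms beside the axis of compound Q, N11 bears a methyl group, C13 bears a hydrogen, N12 bears a methyl group and N10 is bare. At the transition state N11 of compound Q faces N10 and C13 faces N12.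

A: How far do its rings turn?

B: The angle between the two ring planes of compound Q goes from about 35° in the form it leaves to 2° at the saddle point and to about 30° in the form it reaches. At the transition state the dihedral angle N11-C15-C18-N12 of compound Q comes to 180°.

A: Which contacts appear here?

B: Where N11 of compound Q passes N10, the nearest approach is H16···N10 at 2.61 Å. At the saddle point, where C13 of compound Q meets N12, H13···H14 is down to 2.20 Å.

A: And its axis?

B: C15-C18 of compound Q is 1.45 Å at all three points. In the form it leaves the angle C15-C18-N10 of compound Q is 126°, at the saddle point 125°, in the form it reaches 126°.

A: What energies does it give?

B: The passage tops out at a saddle point 1.2 kcal/mol above the start for compound Q. The end minus the start of compound Q comes to 0.0 kcal/mol, and the two count as level.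

A: How do the two barriers compare?

B: Compound Q passes over a barrier 7.8 kcal/mol lower than that of compound P. Compound P carries an amide on its pyrazole, leading to a quinoline. Compound Q carries a sulfur on its triazole, then a propyl chain to the ring nitrogen of a fused benzene system, which bears a methyl oxazole. These molecules differ in more than the groups next to the axis.

A: What lies behind the energies?

B: The potential stands in for ωB97M-V with def2-TZVPD.

A: How many saddle points were located?

B: One way over the top was found for each molecule, and others may exist.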